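What sits on the reacting atoms? Take the step as drawn, `C[S@@:8]([CH2:4][CH:9]=[CH2:3])=[N:7]S(=O)(=O)c1ccc(Cl)cc1>>C[S:8][N:7](S(=O)(=O)c1ccc(Cl)cc1)[CH2:3][CH:9]=[CH2:4]`. Sulfur S8 carries a methyl group and an allyl chain bound through C4, and it is double-bonded to N7. N7 carries a sulfonyl group with a para-chlorophenyl ring. In the chain, C4 is joined to C9, and C9 is joined to the terminal carbon C3 by a double bond. Reading across the arrow, C3-N7 forms and C4-S8 breaks. C3-C9 and N7-S8 drop to single bonds, and C9-C4 rises to a double bond.

As drawn, from left to right, this step is a [2,3] rearrangement of an allyl sulfilimine to an N-allyl sulfenamide.

What would one expect from this drawing alone? The forecaster pictured a sulfonium-like sulfur paired with a negatively charged nitrogen. It reasoned that such a sulfur would make the bond to the allyl group easy to stretch. The forecaster judged that the sulfonyl group would leave the nitrogen a moderate nucleophile. The forecaster assumed that bond breaking and bond making would be synchronous. Such a step should proceed readily. For the overall energy, the forecaster reasoned that neutral covalent bonds would be a gain over the ylide-like charge separation. It also argued that a carbon-nitrogen bond in place of a carbon-sulfur bond would be favorable. The step should therefore end below its start.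

Before any figure is quoted, what does a figure mean here? The level is ωB97M-V/def2-TZVP//B3LYP-D3(BJ)/def2-SVP in the gas phase, the energies are given in electronic energy and a barrier is counted from the reactant at its lowest located minimum, unless something else is named.

How high, then, is the climb? The calculation arrives at a barrier that comes to 19.7 kcal/mol in electronic energy above the reactant at its lowest located minimum at ωB97M-V/def2-TZVP//B3LYP-D3(BJ)/def2-SVP in the gas phase. The blind forecast of 21.0 kcal/mol for the barrier in electronic energy above the reactant at its lowest located minimum at ωB97M-V/def2-TZVP//B3LYP-D3(BJ)/def2-SVP in the gas phase lies 1.3 kcal/mol over the calculated value and counts as a hit.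

A sceptic next asks about the starting point of that count. Taken from a second zero, the same saddle point has a barrier that comes to 18.5 kcal/mol in electronic energy above the minimum at the reactant end of the path at ωB97M-V/def2-TZVP//B3LYP-D3(BJ)/def2-SVP in the gas phase.

What happens if the geometries stay and the method changes? On the geometries optimised at B3LYP-D3(BJ)/def2-SVP, the saddle point's and those of the minima on both sides, the barrier in electronic energy above the reactant at its lowest located minimum in the gas phase comes to 10.4 kcal/mol at B3LYP-D3(BJ)/def2-SVP, 13.1 kcal/mol at PBE0-D3(BJ)/def2-SVP, 20.4 kcal/mol at ωB97X-D/def2-TZVP and 19.7 kcal/mol at ωB97M-V/def2-TZVP. How far does each one move from the level of the geometries themselves? For the second entry of that row, with B3LYP-D3(BJ)/def2-SVP as the reference, PBE0-D3(BJ)/def2-SVP//B3LYP-D3(BJ)/def2-SVP gives a barrier, counted from the reactant at its lowest located minimum, that is 2.7 kcal/mol higher, in electronic energy in the gas phase. For the third entry, with B3LYP-D3(BJ)/def2-SVP as the reference, ωB97X-D/def2-TZVP//B3LYP-D3(BJ)/def2-SVP gives a barrier, counted from the reactant at its lowest located minimum, that is 10.0 kcal/mol higher, in electronic energy in the gas phase.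

Does a surrounding continuum move the count? The barrier, counted from the reactant at its lowest located minimum, moves by 0.9 kcal/mol on the way from the gas phase into a conductor-like polarizable continuum model of acetonitrile, at B3LYP-D3(BJ)/def2-SVP, in electronic energy: the two values count as about the same. With the other model of that solvent, the barrier, counted from the reactant at its lowest located minimum, moves by 0.2 kcal/mol on the way from the gas phase into the SMD (solvation model based on density) continuum model of acetonitrile, at B3LYP-D3(BJ)/def2-SVP, in electronic energy: the two values count as about the same. Turning to the second solvent, the barrier, counted from the reactant at its lowest located minimum, moves by 0.5 kcal/mol on the way from the gas phase into a conductor-like polarizable continuum model of toluene, at B3LYP-D3(BJ)/def2-SVP, in electronic energy: the two values count as about the same. With its other model, the barrier, counted from the reactant at its lowest located minimum, moves by 0.5 kcal/mol on the way from the gas phase into the SMD (solvation model based on density) continuum model of toluene, at B3LYP-D3(BJ)/def2-SVP, in electronic energy: the two values count as about the same.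

Where does the step lead? The path closes on a reaction energy that comes to -17.1 kcal/mol in electronic energy between the minima at the two ends of the path at ωB97M-V/def2-TZVP//B3LYP-D3(BJ)/def2-SVP in the gas phase. A further value is a reaction energy that comes to -26.6 kcal/mol in electronic energy between the minima at the two ends of the path at B3LYP-D3(BJ)/def2-SVP in the gas phase. The step also shows a reaction energy that comes to -17.6 kcal/mol in electronic energy between the reactant and the product, each at its lowest located minimum at ωB97M-V/def2-TZVP//B3LYP-D3(BJ)/def2-SVP in the gas phase. The blind forecast of -22.0 kcal/mol for the reaction energy in electronic energy between the reactant and the product, each at its lowest located minimum at ωB97M-V/def2-TZVP//B3LYP-D3(BJ)/def2-SVP in the gas phase lies 4.4 kcal/mol under the calculated value.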